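`CC(C)(C)O/[CH:2]=[CH:1]/[CH2:4][O:5][C:8](C)=[CH2:7]`

Let us draw the ring of atoms in which the bonds change: C2, C1, C4, O5, C8, C7, and back from C7 to C2. In the reactant `CC(C)(C)O/[CH:2]=[CH:1]/[CH2:4][O:5][C:8](C)=[CH2:7]` this is an open chain. C4 is a methylene group bound to O5, O5 is bound to C8, and C8 carries a methyl group and the terminal methylene C7. At the other end, C2 carries the tert-butoxy group and is doubly bonded to C1.

Now we read the product, `CC(C)(C)O[C@@H:2]([CH2:7][C:8](C)=[O:5])[CH:1]=[CH2:4]`. C7-C2 forms, and O5-C4 breaks. C8-O5 rises to a double bond, which gives us the ketone, and C4-C1 rises to a double bond, which gives us the vinyl group. C7-C8 drops to a single bond, and C1-C2 drops to a single bond. C2 becomes a stereocentre that holds the tert-butoxy group, the vinyl group and the new methylene link to the ketone. At the saddle point the reacting atoms form a ring of six atoms, in a boat shape. All geometries, the saddle point's and those of the minima on both sides, come from B3LYP-D3(BJ)/def2-SVP, and every other level is a single point on them.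

What do we want to know? How high is the barrier at the geometry's own level? What does each of the other levels make of the same saddle point, and how many kilocalories lie between their answers?

Before any number goes on the board, we fix the convention: energies are given in electronic energy at B3LYP-D3(BJ)/def2-SVP in the gas phase, unless something else is named, and a barrier is counted from the reactant at its lowest located minimum. For the climb to the boat-shaped ring the calculation gives a barrier in electronic energy above the reactant at its lowest located minimum at B3LYP-D3(BJ)/def2-SVP in the gas phase that comes to 27.1 kcal/mol.

The single points come now, one name after another. Next on the board we write a barrier in electronic energy above the reactant at its lowest located minimum at ωB97X-D/def2-SVP//B3LYP-D3(BJ)/def2-SVP in the gas phase that comes to 34.4 kcal/mol. Under it we obtain a barrier in electronic energy above the reactant at its lowest located minimum at ωB97X-D/def2-TZVP//B3LYP-D3(BJ)/def2-SVP in the gas phase that comes to 32.3 kcal/mol. The list of barriers ends with a barrier in electronic energy above the reactant at its lowest located minimum at ωB97M-V/def2-TZVP//B3LYP-D3(BJ)/def2-SVP in the gas phase that comes to 33.1 kcal/mol.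

The reaction energies get a corner of their own. We begin it with a reaction energy in electronic energy between the separate, relaxed molecules of the two sides at B3LYP-D3(BJ)/def2-SVP in the gas phase that comes to -16.5 kcal/mol. Beside it stands a reaction energy in electronic energy between the separate, relaxed molecules of the two sides at ωB97X-D/def2-SVP//B3LYP-D3(BJ)/def2-SVP in the gas phase that comes to -18.3 kcal/mol. Then comes a reaction energy in electronic energy between the separate, relaxed molecules of the two sides at ωB97X-D/def2-TZVP//B3LYP-D3(BJ)/def2-SVP in the gas phase that comes to -18.1 kcal/mol. We close that column with a reaction energy in electronic energy between the separate, relaxed molecules of the two sides at ωB97M-V/def2-TZVP//B3LYP-D3(BJ)/def2-SVP in the gas phase that comes to -18.1 kcal/mol.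

Now the shifts of the barrier, in the same order as before. In electronic energy in the gas phase, the change from B3LYP-D3(BJ)/def2-SVP to ωB97X-D/def2-SVP//B3LYP-D3(BJ)/def2-SVP raises the barrier, counted from the reactant at its lowest located minimum, by 7.3 kcal/mol. In electronic energy in the gas phase, the change from B3LYP-D3(BJ)/def2-SVP to ωB97X-D/def2-TZVP//B3LYP-D3(BJ)/def2-SVP raises the barrier, counted from the reactant at its lowest located minimum, by 5.3 kcal/mol. In electronic energy in the gas phase, the change from B3LYP-D3(BJ)/def2-SVP to ωB97M-V/def2-TZVP//B3LYP-D3(BJ)/def2-SVP raises the barrier, counted from the reactant at its lowest located minimum, by 6.0 kcal/mol.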